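The bonds to make, as we draw `C[C:9](=[CH2:5])[C:4](F)=[CH2:3].C/[N:1]=[CH:7]/c1ccoc1>>C[C:9]1=[C:4](F)[CH2:3][C@@H:7](c2ccoc2)[N:1](C)[CH2:5]1` on the board, are C3-C7 and C5-N1. On the other side of the ledger, the drawing loses double bonds and severs nothing outright: C7-N1 drops to a single bond, C3-C4 drops to a single bond, and C9-C5 drops to a single bond. And C4-C9 rises to a double bond.

Let us read the substituents off the drawing. The fluorine stands on C4, a methyl group on C9, the furan ring on C7 and the other methyl group on N1. The chain C3, C4, C9, C5 supplies four carbons, and C7 and N1 supply two further atoms, so a ring of six atoms closes in the product, with its double bond between C4 and C9.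

As drawn, from left to right, this step is a hetero-Diels-Alder reaction of a diene with a heterodienophile.

At the saddle point the reacting atoms form a ring of six atoms, and the shape is endo. The saddle point and the minima on both sides were optimised at B3LYP-D3(BJ)/def2-SVP, and every other level on our board today is a single point on those structures. Two things are open for us. How high does this saddle point stand? And how far does that number differ from one level to the next?

Unless something else is named, barriers are counted from the separated molecules and given in electronic energy, in the gas phase, at B3LYP-D3(BJ)/def2-SVP. The calculation gives a barrier of 18.0 kcal/mol above the separated molecules, in electronic energy at B3LYP-D3(BJ)/def2-SVP in the gas phase. Between the two sides of the step we write a -31.9 kcal/mol reaction energy between the separate, relaxed molecules of the two sides, in electronic energy at B3LYP-D3(BJ)/def2-SVP in the gas phase.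

Now a second basis set goes on the board. On those same geometries we find a barrier of 23.5 kcal/mol above the separated molecules, in electronic energy at B3LYP-D3(BJ)/def2-TZVP//B3LYP-D3(BJ)/def2-SVP in the gas phase. Between the two sides we note a -23.7 kcal/mol reaction energy between the separate, relaxed molecules of the two sides, in electronic energy at B3LYP-D3(BJ)/def2-TZVP//B3LYP-D3(BJ)/def2-SVP in the gas phase. From B3LYP-D3(BJ)/def2-SVP to B3LYP-D3(BJ)/def2-TZVP//B3LYP-D3(BJ)/def2-SVP the barrier, counted from the separated molecules, rises by 5.5 kcal/mol; both barriers are in electronic energy in the gas phase.

Next we take another functional on the basis set of the geometry's level. Here the saddle point stands at a barrier of 15.8 kcal/mol above the separated molecules, in electronic energy at PBE0-D3(BJ)/def2-SVP//B3LYP-D3(BJ)/def2-SVP in the gas phase. The two sides are separated by a -41.7 kcal/mol reaction energy between the separate, relaxed molecules of the two sides, in electronic energy at PBE0-D3(BJ)/def2-SVP//B3LYP-D3(BJ)/def2-SVP in the gas phase. From B3LYP-D3(BJ)/def2-SVP to PBE0-D3(BJ)/def2-SVP//B3LYP-D3(BJ)/def2-SVP the barrier, counted from the separated molecules, falls by 2.2 kcal/mol; both barriers are in electronic energy in the gas phase.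

A third functional comes in two basis sets, and we begin with the one we have just used. We write a barrier of 21.2 kcal/mol above the separated molecules, in electronic energy at ωB97X-D/def2-SVP//B3LYP-D3(BJ)/def2-SVP in the gas phase. Beside it goes a -40.1 kcal/mol reaction energy between the separate, relaxed molecules of the two sides, in electronic energy at ωB97X-D/def2-SVP//B3LYP-D3(BJ)/def2-SVP in the gas phase. From B3LYP-D3(BJ)/def2-SVP to ωB97X-D/def2-SVP//B3LYP-D3(BJ)/def2-SVP the barrier, counted from the separated molecules, rises by 3.2 kcal/mol; both barriers are in electronic energy in the gas phase.

What about its other basis set? On the same geometries we find a barrier of 24.4 kcal/mol above the separated molecules, in electronic energy at ωB97X-D/6-311+G(d,p)//B3LYP-D3(BJ)/def2-SVP in the gas phase. Beside it we put a -34.4 kcal/mol reaction energy between the separate, relaxed molecules of the two sides, in electronic energy at ωB97X-D/6-311+G(d,p)//B3LYP-D3(BJ)/def2-SVP in the gas phase. From B3LYP-D3(BJ)/def2-SVP to ωB97X-D/6-311+G(d,p)//B3LYP-D3(BJ)/def2-SVP the barrier, counted from the separated molecules, rises by 6.4 kcal/mol; both barriers are in electronic energy in the gas phase.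

One last functional remains for the board. The saddle point stands there at a barrier of 23.2 kcal/mol above the separated molecules, in electronic energy at M06-2X/6-311+G(d,p)//B3LYP-D3(BJ)/def2-SVP in the gas phase. For the two sides we note a -33.2 kcal/mol reaction energy between the separate, relaxed molecules of the two sides, in electronic energy at M06-2X/6-311+G(d,p)//B3LYP-D3(BJ)/def2-SVP in the gas phase. From B3LYP-D3(BJ)/def2-SVP to M06-2X/6-311+G(d,p)//B3LYP-D3(BJ)/def2-SVP the barrier, counted from the separated molecules, rises by 5.2 kcal/mol; both barriers are in electronic energy in the gas phase.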